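Read from `CC(=O)c1ccc(/[C:2](=[N:4]\C)[N:5]=[N+:7]=[N-:6])cc1>>CC(=O)c1ccc(-[c:2]2[n:4](C)[n:6][n:7][n:5]2)cc1`, the one bond to be made is N4-N6, and no bond has to be broken: the remaining changes are changes of bond order. The step drawn here, read from left to right, is an azide-tetrazole ring closure. The reactant is built around C2, which carries three substituents as drawn: a benzene ring, a double bond to N4 and a single bond to N5. N4 bears a methyl group, and that methyl group is its only substituent besides C2. N5 starts the azide chain N5, N7, N6, in which N7 carries the formal positive charge and the terminal N6 the formal negative charge. The benzene ring has an acetyl group at the position opposite C2, and none of the bonds of that group changes. The two reacting ends of the molecule are N4 and N6, joined in the reactant through C2, N5 and N7. The new bond N4-N6 closes the chain on itself. In the Kekulé form of the product, N4-C2 drops to a single bond, C2-N5 rises to a double bond and N5-N7 drops to a single bond. N7-N6 is drawn as a double bond in the reactant and in that same form of the product. The formal charges on N7 and N6 are gone in the product, which is neutral at every atom as drawn. What is new in `CC(=O)c1ccc(-c2nnnn2C)cc1` is a five-membered ring of one carbon and four nitrogen atoms, with the methyl group on a ring nitrogen next to the carbon that bears the benzene ring. Geometries from B3LYP-D3(BJ)/def2-SVP; on them electronic energies in the gas phase, barriers from the reactant at its lowest located minimum. Between B3LYP/def2-SVP and B3LYP-D3(BJ)/def2-SVP this step's barrier moves by -0.5 kcal/mol: from 13.6 kcal/mol to 13.1 kcal/mol. Its class, 355 steps computed alike, has a median of -0.6 kcal/mol for that change, with eight of ten from -1.0 kcal/mol to -0.5 kcal/mol: this step lies at the upper edge of that span. The barrier at B3LYP/def2-SVP with the class's median added came within 0.4 kcal/mol of the barrier at B3LYP-D3(BJ)/def2-SVP in eight of ten or more of these steps: allow for as much on a next step of the class. This step's own sum, 13.0 kcal/mol, misses its barrier at B3LYP-D3(BJ)/def2-SVP by 0.1 kcal/mol: within the allowance.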